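Note to self on this step. Bonds to make, as drawn in `C[N+:6]#[C-:2].Cl[c:10]1[n:4][n:9][c:5](Cl)[n:1][n:3]1>>C[N:6]=[C:2]1[C@:10]2(Cl)[N:4]=[N:9][C@@:5]1(Cl)[N:1]=[N:3]2`: C2-C10 and C2-C5, two new bonds, both from the same carbon. No bond is drawn as breaking, and every atom of the two reactants stands in the product. As drawn, from left to right, this step is a [4+1] cycloaddition of an isocyanide to a 1,2,4,5-tetrazine.

Reading the left side: C2 is the terminal carbon of the isocyanide, with the formal minus charge, and N6 carries the formal plus charge and the methyl group. The other partner is a six-membered ring, running C10, N4, N9, C5, N1, N3, with a chlorine on C10 and a chlorine on C5. Those two carbons stand opposite each other in the ring. On the right side C2 bridges them, and C2-N6 is drawn double where it was triple, with both formal charges gone. C10 and C5 each keep their chlorine and end up with four single bonds: to chlorine, to C2 and to two ring nitrogens. C10-N3, C10-N4, N1-C5 and C5-N9 each drop to a single bond. N3-N1 and N9-N4 each rise to a double bond.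

The saddle point and the minima on both sides were optimised at B3LYP-D3(BJ)/def2-SVP in gas phase; every other level here is a single point on those geometries. How high is the saddle point at the geometry's own level? What does each single point give for it? And how far does each of those sit from the geometry's own number?

Barriers first, and the convention for them: barriers are counted from the separated molecules; unless something else is named they are given in electronic energy, in the gas phase, at B3LYP-D3(BJ)/def2-SVP. The saddle point carries a 10.6 kcal/mol barrier in electronic energy above the separated molecules at B3LYP-D3(BJ)/def2-SVP in the gas phase. Now the single points, level by level. The first of them puts the saddle point at a 13.6 kcal/mol barrier in electronic energy above the separated molecules at B3LYP/6-31G(d)//B3LYP-D3(BJ)/def2-SVP in the gas phase. The second gives the same structure a 14.3 kcal/mol barrier in electronic energy above the separated molecules at M06-2X/def2-TZVP//B3LYP-D3(BJ)/def2-SVP in the gas phase. The third gives it a 12.2 kcal/mol barrier in electronic energy above the separated molecules at ωB97X-D/def2-SVP//B3LYP-D3(BJ)/def2-SVP in the gas phase.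

Now the other end of the path: where does the product lie against the separated molecules? The calculation arrives at a reaction energy in electronic energy between the separate, relaxed molecules of the two sides at B3LYP-D3(BJ)/def2-SVP in the gas phase that comes to -4.7 kcal/mol. The first single point comes with a reaction energy in electronic energy between the separate, relaxed molecules of the two sides at B3LYP/6-31G(d)//B3LYP-D3(BJ)/def2-SVP in the gas phase that comes to -1.8 kcal/mol. The second brings a reaction energy in electronic energy between the separate, relaxed molecules of the two sides at M06-2X/def2-TZVP//B3LYP-D3(BJ)/def2-SVP in the gas phase that comes to -1.0 kcal/mol. The third closes the list with a reaction energy in electronic energy between the separate, relaxed molecules of the two sides at ωB97X-D/def2-SVP//B3LYP-D3(BJ)/def2-SVP in the gas phase that comes to -6.7 kcal/mol.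

Back to the barrier, and now the shifts against the geometry's own level, in the same order. For the first single point, set against B3LYP-D3(BJ)/def2-SVP, B3LYP/6-31G(d)//B3LYP-D3(BJ)/def2-SVP raises the barrier, counted from the separated molecules, by 3.0 kcal/mol, both in electronic energy in the gas phase. For the second, set against B3LYP-D3(BJ)/def2-SVP, M06-2X/def2-TZVP//B3LYP-D3(BJ)/def2-SVP raises the barrier, counted from the separated molecules, by 3.7 kcal/mol, both in electronic energy in the gas phase. And for the third, set against B3LYP-D3(BJ)/def2-SVP, ωB97X-D/def2-SVP//B3LYP-D3(BJ)/def2-SVP raises the barrier, counted from the separated molecules, by 1.6 kcal/mol, both in electronic energy in the gas phase.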